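Start with me at the reactant end of the path, and look at the reaction as drawn: `C[Si](C)(C)[C:5]1=[CH:8][C:2](=O)[C@@H:3]1C#N>>C[Si](C)(C)/[C:5]([CH:8]=[C:2]=O)=[CH:3]/C#N`. What do you see on the left? A four-membered ring. Walk round it with me. C5 carries the trimethylsilyl group and is double-bonded to C8. C8 is bonded to C2, the carbonyl carbon. C2 is bonded to C3, and C3, which bears the cyano group and one hydrogen, is bonded back to C5. And on the right? That ring is gone, and you have an open chain. Read it from the oxygen: the oxygen is double-bonded to C2, C2 is double-bonded to C8, C8 is single-bonded to C5, and C5, with the trimethylsilyl group still on it, is double-bonded to C3, which still bears the cyano group. As drawn, from left to right, this step is an electrocyclic ring opening of a cyclobutenone to a vinylketene.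

Now lay the two sides next to each other and go through the bonds. Which bond is lost? C2-C3 breaks. What happens to the others? C2-C8 rises to a double bond. C5-C3 rises to a double bond. C8-C5 drops to a single bond. So one bond breaks and three change their order.

What is open, then? How high is the climb? Where on the path does the transition state lie? Where does the product end stand against the reactant end? How many stages does the path run in? You need two conventions for the answers. Unless something else is named, an energy here is an electronic energy at B3LYP-D3(BJ)/def2-SVP in the gas phase, and a barrier is counted from the minimum at the reactant end of the path. By bond order is meant the Wiberg bond order in the IAO basis.

Which atoms do you watch along the way? C2 and C3, the pair whose bond breaks. Look at the distance between them and at the energy beside it. 2% into the stretch of the path in which the bonds change, the electronic energy at B3LYP-D3(BJ)/def2-SVP in the gas phase stands at 7.6 kcal/mol above the minimum at the reactant end of the path; C2-C3 is 1.67 Å long (bond order 0.81). Now move on along the path and look at the same pair of atoms again. 48% into that stretch the energy stands at 22.0 kcal/mol; C2-C3 is 2.07 Å long (bond order 0.48). The point at 48% of that stretch is not the path's end: its energy stands 30.1 kcal/mol above the minimum at the product end of the path. For the whole step the calculation gives a reaction energy in electronic energy between the minima at the two ends of the path at B3LYP-D3(BJ)/def2-SVP in the gas phase that comes to -8.1 kcal/mol.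

Where is the top of the climb? The transition state lies at 58% of the stretch of the path in which the bonds change. How does that place look when you go by the bonds? Judged by how far the bond changes have come, the transition state is late. And where does C2-C3 stand on its way from start to finish? C2-C3 reaches half of its change at 49% of the stretch of the path in which the bonds change. How many stages did we count on? The path runs in one stage. That leaves the height, the question we opened with. The climb comes out as a barrier in electronic energy above the minimum at the reactant end of the path at B3LYP-D3(BJ)/def2-SVP in the gas phase that comes to 23.0 kcal/mol. Beside it stands a barrier in electronic energy above the minimum at the reactant end of the path at ωB97M-V/def2-TZVP//B3LYP-D3(BJ)/def2-SVP in the gas phase that comes to 26.1 kcal/mol.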